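`CO[c:7]1o[cH:2][cH:8][cH:5]1.C/[N:4]=[CH:1]/C1CC1`

On the furan ring, C7 bears a methoxy group and stands next to the ring oxygen, and C2, on the other side of that oxygen, bears only hydrogen. The imine carries a methyl group on N4 and a cyclopropyl group on C1. The step as drawn is `CO[c:7]1o[cH:2][cH:8][cH:5]1.C/[N:4]=[CH:1]/C1CC1>>CO[C@:7]12O[C@H:2]([CH:8]=[CH:5]1)[N:4](C)[C@H:1]2C1CC1`. As drawn, from left to right, this step is a hetero-Diels-Alder reaction of a diene with a heterodienophile. Two bonds form, C7-C1 and C2-N4, and the ring oxygen stays bonded to both C7 and C2, so it becomes a bridge in the bicyclic product. C5-C8 rises to a double bond, C7-C5 and C8-C2 each drop to a single bond, and C1-N4 drops to a single bond as well. In the product C7 holds the methoxy group and the ring oxygen beside the new bond to C1. At the transition state the reacting atoms form a ring of six atoms, and the arrangement is exo.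

The forecaster reasoned that the methoxy group would raise the highest occupied orbital of the furan. The forecaster judged that the imine would be a sluggish partner with only a methyl and a cyclopropyl group on it. The orbital gap should therefore stay wide, and the furan should also pay for surrendering the stabilisation of its ring. The forecaster concluded that the barrier would be on the high side. The forecaster reasoned that the same loss would nearly cancel the gain from the two new bonds. A new carbon-nitrogen bond in place of a carbon-carbon one should erode that gain further. The step was expected to be modestly exothermic.

Turning to the energies, what follows is electronic energy at ωB97M-V/def2-TZVP on geometries from B3LYP-D3(BJ)/def2-SVP in the gas phase, with each barrier counted from the separated molecules, wherever nothing else is named. The calculation gives a 31.4 kcal/mol barrier above the separated molecules, in electronic energy at ωB97M-V/def2-TZVP//B3LYP-D3(BJ)/def2-SVP in the gas phase for this step. The blind forecast of 30.0 kcal/mol for the barrier in electronic energy above the separated molecules at ωB97M-V/def2-TZVP//B3LYP-D3(BJ)/def2-SVP in the gas phase turned out 1.4 kcal/mol too low, which counts as a hit.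

The same saddle point also carries a 34.7 kcal/mol barrier above the complex of the two partners, in electronic energy at ωB97M-V/def2-TZVP//B3LYP-D3(BJ)/def2-SVP in the gas phase. Counted from the complex of the two partners the barrier in electronic energy at B3LYP-D3(BJ)/def2-SVP in the gas phase is 5.3 kcal/mol higher than counted from the separated molecules. One caution: in a basis of this size each partner borrows the other's basis functions once the two are close, which lowers the complex and the transition state by a few kcal/mol against the separated molecules (basis-set superposition).

Next comes the level of theory, with the geometries held fixed. One set of structures, the saddle point and the minima on both sides as optimised at B3LYP-D3(BJ)/def2-SVP, gives a barrier in electronic energy above the separated molecules in the gas phase of 27.7 kcal/mol at B3LYP-D3(BJ)/def2-SVP, 38.1 kcal/mol at B3LYP/6-31G(d), 32.0 kcal/mol at ωB97X-D/6-311+G(d,p), 34.5 kcal/mol at ωB97X-D/def2-TZVP and 31.4 kcal/mol at ωB97M-V/def2-TZVP. Each shift can be taken on its own. Going from B3LYP-D3(BJ)/def2-SVP to B3LYP/6-31G(d)//B3LYP-D3(BJ)/def2-SVP, in electronic energy in the gas phase, raises the barrier, counted from the separated molecules, by 10.4 kcal/mol. In the same way, going from B3LYP-D3(BJ)/def2-SVP to ωB97X-D/6-311+G(d,p)//B3LYP-D3(BJ)/def2-SVP, in electronic energy in the gas phase, raises the barrier, counted from the separated molecules, by 4.3 kcal/mol. Likewise, going from B3LYP-D3(BJ)/def2-SVP to ωB97X-D/def2-TZVP//B3LYP-D3(BJ)/def2-SVP, in electronic energy in the gas phase, raises the barrier, counted from the separated molecules, by 6.8 kcal/mol.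

The step leads on to the bicyclic product. The calculation yields a -5.2 kcal/mol reaction energy between the separate, relaxed molecules of the two sides, in electronic energy at ωB97M-V/def2-TZVP//B3LYP-D3(BJ)/def2-SVP in the gas phase. The blind forecast of -8.0 kcal/mol for the reaction energy in electronic energy between the separate, relaxed molecules of the two sides at ωB97M-V/def2-TZVP//B3LYP-D3(BJ)/def2-SVP in the gas phase turned out 2.8 kcal/mol too low. The path shows a 1.4 kcal/mol reaction energy between the minima at the two ends of the path, in electronic energy at ωB97M-V/def2-TZVP//B3LYP-D3(BJ)/def2-SVP in the gas phase. The geometry's own level shows a 7.2 kcal/mol reaction energy between the minima at the two ends of the path, in electronic energy at B3LYP-D3(BJ)/def2-SVP in the gas phase.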